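`CC(C)/[N:8]=[C:3](\C)[N-:9][N+:1]#[C:6]C1CCC1`

A: One bond has to be made, C6-N8, and none has to be broken. The step as drawn: `CC(C)/[N:8]=[C:3](\C)[N-:9][N+:1]#[C:6]C1CCC1>>CC(C)[n:8]1[c:3](C)[n:9][n:1][c:6]1C1CCC1`

B: What stands on those two atoms?

A: N8 carries the isopropyl group and is drawn double to C3, which carries a methyl group. C6 carries the cyclobutyl ring and is drawn triple to N1. N9 links N1 and C3.

B: And the ionic centres on the left side?

A: N9 is drawn as the anionic nitrogen and N1 as the cationic one. The right side is drawn neutral.

B: What ring does the right side hold?

A: A ring of five atoms, three nitrogens and two carbons, with the cyclobutyl ring as a substituent. Walk round it and you meet N8, C3, N9, N1 and C6. As drawn, from left to right, this step is a ring closure of an N-imidoyl nitrile imine to a 4H-1,2,4-triazole.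

B: Which other drawn bonds differ between the two sides?

A: C6-N1 is triple on the left, C3-N8 is double and N9-C3 is single; on the right all three belong to the ring. The isopropyl and methyl groups stay on N8 and C3 on both sides.

B: We need numbers, then. What are they counted against?

A: For the energies, what follows is electronic energy at B3LYP-D3(BJ)/def2-SVP in the gas phase, with each barrier counted from the minimum at the reactant end of the path, wherever nothing else is named. For the bonds, charges are IAO charges and bond orders are Wiberg bond orders in the IAO basis.

B: How high is the barrier on the way to C6-N8?

A: The calculation gives a 3.0 kcal/mol barrier above the minimum at the reactant end of the path, in electronic energy at B3LYP-D3(BJ)/def2-SVP in the gas phase. Right beside it stands a 1.6 kcal/mol barrier above the minimum at the reactant end of the path, in electronic energy at ωB97M-V/def2-TZVP//B3LYP-D3(BJ)/def2-SVP in the gas phase.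

B: Where does the transition state lie on the stretch where the bonds change?

A: 12% of the stretch of the path in which the bonds change lies before the transition state. Look at C6-N8: at 12% of the stretch of the path in which the bonds change, the electronic energy at B3LYP-D3(BJ)/def2-SVP in the gas phase is 3.0 kcal/mol above the minimum at the reactant end of the path, with C6-N8 at 2.51 Å (bond order 0.17).

B: How far has the bond change come at the transition state?

A: Judged by how far the bond change has come at the transition state, 10% (under 40% early, over 60% late), the transition state is early; the per cent of the stretch says where it lies on the way, which is another measure. The path has a single stage.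

B: Where does C6-N8 reach the midpoint of its change?

A: C6-N8 reaches half of its change at 56% of the stretch of the path in which the bonds change.

B: And C6-N8 towards the close of that stretch?

A: At 99% of the stretch of the path in which the bonds change, the electronic energy at B3LYP-D3(BJ)/def2-SVP in the gas phase is 38.1 kcal/mol below the minimum at the reactant end of the path, with C6-N8 at 1.48 Å (bond order 1.12). The point at 99% of that stretch is not the path's end: its energy stands 12.0 kcal/mol above the minimum at the product end of the path. The step has a -50.1 kcal/mol reaction energy between the minima at the two ends of the path, in electronic energy at B3LYP-D3(BJ)/def2-SVP in the gas phase.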